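Which bonds have to be made and broken in `N#CC[CH2:3][C:9](=O)[N:4]=[N+:6]=[N-:7]>>N#CC[CH2:3][N:4]=[C:9]=O.[N:6]#[N:7]`? One bond forms, C3-N4. Two bonds break, C3-C9 and N4-N6. Two further bonds change their order in the same step: C9-N4 rises to a double bond, and N6-N7 rises to a triple bond.

As drawn, from left to right, this step is a Curtius rearrangement.

What are the molecules on each side of the arrow? The reactant, `N#CC[CH2:3][C:9](=O)[N:4]=[N+:6]=[N-:7]`, is an acyl azide, an open chain with a cyano group at one end and the azide group at the other. One product, `N#CCCN=C=O`, is an isocyanate that keeps the cyano end of that chain. The other product, `[N:6]#[N:7]`, is dinitrogen, made of N6 and N7.

What sits on the reacting carbon atoms as drawn? C3 is a methylene carbon. Besides its two hydrogens and C9, it has one neighbour, a second methylene carbon, and that carbon carries the cyano group. C9 is a carbonyl carbon, bonded to C3, to N4 and, by a double bond, to its oxygen.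

What sits on the reacting nitrogen atoms as drawn? N4 is the azide nitrogen attached to C9, and it carries no formal charge. N6 is the central nitrogen of the azide group, with a formal positive charge. N7 is the terminal nitrogen, with a formal negative charge. The products bear no formal charges at all.

How do the neighbours of each atom differ between the two sides? In the reactant, C3 is bonded to C9; in the product, C3 is bonded to N4. N4 has C9 and N6 as neighbours in the reactant, and C9 and C3 in the product. C9 has three neighbours in the reactant and two in the product, N4 and its oxygen, each joined by a double bond.

Which parts of the molecule stay as they are? The cyano group and the methylene carbon that carries it appear unchanged on both sides, and none of their bonds is among those that change. The oxygen on C9 is drawn with a double bond on both sides.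

A bond's progress is the share made of its change in Wiberg bond order from end to end of the path; the energies, electronic, in the gas phase, at B3LYP-D3(BJ)/def2-SVP, count from the minimum at the reactant end of the path.

37.0 kcal/mol up to the saddle point, -45.0 kcal/mol from end to end of the path.

At the saddle point C3-N4 measures 2.16 Å (bond order 0.17), C3-C9 measures 1.60 Å (bond order 0.77) and N4-N6 measures 1.84 Å (bond order 0.43).

There the three forming and breaking bonds have come 36% of their way on the mean; in its class, 165 steps computed alike, the median is 35% and eight of ten lie between 33% and 36%: this step lies at the upper edge of that span, within a point of its end.

Halved at the median of their reaction energies, -47.7 kcal/mol, these steps show a median of 35% at the saddle points of the more downhill half and of 35% in the other half: within a point of each other: in this class the two halves do not part; this step is of the less downhill half.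

Three classes computed alike, in the order of their median reaction energies, each with that median and with the median of how far the bonds have come at its saddle points: this step's own class, 165 steps: -47.7 kcal/mol, 35%; 2,117 steps of the kind a Claisen-type [3,3]-sigmatropic rearrangement of an allyl vinyl or allyl aryl ether, sulfide or amine: -16.3 kcal/mol, 44%; 90 steps of the kind a retro-Diels-Alder loss of an alkyne from a 7-oxanorbornadiene to a furan: +11.2 kcal/mol, 60%.

On a next step of this step's class allow for 2 points to either side of the class's median: eight of ten or more of its steps lie within that. On the same geometries the more reliable ωB97M-V/def2-TZVP gives this step a barrier of 28.3 kcal/mol and a reaction energy of -52.7 kcal/mol. At ωB97M-V/def2-TZVP the median reaction energy for this step's class would be about -56 kcal/mol in place of -47.7 kcal/mol.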